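In `O=[C:6]=[CH:1]Cl.Fc1cc(F)cc([CH:7]=[O:3])c1>>O=[C:6]1[C@@H:1](Cl)[C@@H:7](c2cc(F)cc(F)c2)[O:3]1`, the bonds to be made are C1-C7 and C6-O3, and no bond is lost outright. C1-C6 drops to a single bond, and C7-O3 drops to a single bond. Take the partners as drawn. The ketene `O=[C:6]=[CH:1]Cl` is chloroketene: C6 stands in the middle of a cumulated chain, doubly bonded to its own oxygen on one side and to C1 on the other, and C1 carries the chlorine and one hydrogen. The aldehyde `[O:3]=[CH:7]c1cc(F)cc(F)c1` has C7 doubly bonded to O3, and C7 also carries one hydrogen and the aryl ring. Each of the two fluorines on that ring stands meta to the aldehyde group.

Now trace these atoms into the product, `O=[C:6]1[O:3][C@H:7](c2cc(F)cc(F)c2)[C@@H:1]1Cl`. C1-C7 forms between the chlorine-bearing carbon and the aldehyde carbon. C6-O3 closes the ring. C1, C6, O3 and C7 are the four ring atoms, so the product is a four-membered lactone, with O3 as the ring oxygen and the oxygen of the ketene as the carbonyl oxygen on C6. The chlorine, the two hydrogens and the aryl ring stand on the same carbons in the product as in the partners. C1 now bears chlorine, hydrogen, C6 and C7, and C7 bears hydrogen, the aryl ring, O3 and C1. Each of these two carbons has four different substituents, and the product is drawn with both configurations specified. C6 starts with two double bonds and ends with one, and C7 starts with one double bond and ends with none. No atom carries a formal charge in any drawn structure.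

No structure was relaxed in a solvent: each number there rests on single points at the gas-phase geometries and is set against the gas phase; energies are electronic, at B3LYP-D3(BJ)/def2-SVP, the barrier counted from the complex of the two partners; 0.5 kcal/mol or less counts as about the same. For this step the calculation finds a barrier of 19.8 kcal/mol in the gas phase. In the conductor-like model acetonitrile lowers the barrier by 2.0 kcal/mol and toluene lowers it by 1.0 kcal/mol. In SMD acetonitrile lowers the barrier by 2.8 kcal/mol and toluene lowers it by 1.4 kcal/mol. Between the conductor-like model and SMD the barrier differs most for acetonitrile: by 0.8 kcal/mol, SMD's being the lower. The charges are IAO charges. The labelled atoms are, as drawn, the ketene carbons C1 and C6, the aldehyde carbon C7 and the aldehyde oxygen O3; C1-C7 and C6-O3 form at them, and C1-C6 and C7-O3 each drop to a single bond. At the transition state the labelled atoms bear about as much charge, signs aside, as at the reactant end of the path. In every 100 steps computed alike whose labelled atoms bear about as much charge, signs aside, at the transition state, acetonitrile in the conductor-like model lowers the barrier in 48, raises it in 17 and leaves it about the same in 35: this step belongs to the 48 with the lower barrier; in SMD acetonitrile lowers this step's barrier.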